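A: Start with the ring in `N#C[C:2]1=[C:3](Br)[O:7][C:10](=[O:5])[C:4]1=[O:1]`. It has five atoms: C2, C3, O7, C10 and C4. A cyano group sits on C2 and a bromine on C3. O7 links C3 to C10, and the two neighbouring carbons C10 and C4 each carry a carbonyl oxygen, O5 and O1.

B: And the step as drawn?

A: It runs `N#C[C:2]1=[C:3](Br)[O:7][C:10](=[O:5])[C:4]1=[O:1]>>N#C[C:2]([C:3](Br)=[O:7])=[C:4]=[O:1].[C-:10]#[O+:5]`.

B: Which bonds go?

A: Two bonds break: O7-C10 and C10-C4. That frees C10 with O5, so carbon monoxide leaves the ring. O7-C3 rises to a double bond, C4-C2 rises to a double bond, C10-O5 rises to a triple bond, and C2-C3 drops to a single bond. C2 keeps its cyano group, and C3 keeps its bromine.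

A: The step drawn here, read from left to right, is a loss of carbon monoxide from a furan-2,3-dione to an alpha-oxoketene.

B: Where do the structures come from?

A: The saddle point and the minima on both sides were optimised at B3LYP-D3(BJ)/def2-SVP. Every other level here is a single point on those structures.

B: So two questions are open. What barrier does each level give for this saddle point, and how far does each value lie from the one at the geometry's own level?

A: Energies are given in electronic energy at B3LYP-D3(BJ)/def2-SVP in the gas phase and a barrier is counted from the reactant at its lowest located minimum, unless something else is named.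

B: How high is the barrier at the geometry's own level?

A: The calculation finds a barrier that comes to 18.9 kcal/mol above the reactant at its lowest located minimum, in electronic energy at B3LYP-D3(BJ)/def2-SVP in the gas phase. Between the two sides it has a reaction energy of 11.0 kcal/mol between the separate, relaxed molecules of the two sides, in electronic energy at B3LYP-D3(BJ)/def2-SVP in the gas phase.

B: Take the basis set next. What does B3LYP-D3(BJ)/6-31G(d) give?

A: On those geometries it yields a barrier that comes to 17.3 kcal/mol above the reactant at its lowest located minimum, in electronic energy at B3LYP-D3(BJ)/6-31G(d)//B3LYP-D3(BJ)/def2-SVP in the gas phase. For the two sides it yields a reaction energy of 10.7 kcal/mol between the separate, relaxed molecules of the two sides, in electronic energy at B3LYP-D3(BJ)/6-31G(d)//B3LYP-D3(BJ)/def2-SVP in the gas phase. With B3LYP-D3(BJ)/def2-SVP as the reference, B3LYP-D3(BJ)/6-31G(d)//B3LYP-D3(BJ)/def2-SVP gives a barrier, counted from the reactant at its lowest located minimum, that is 1.6 kcal/mol lower, in electronic energy in the gas phase.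

B: And B3LYP/6-31G(d)?

A: There the saddle point stands at a barrier that comes to 17.6 kcal/mol above the reactant at its lowest located minimum, in electronic energy at B3LYP/6-31G(d)//B3LYP-D3(BJ)/def2-SVP in the gas phase. The two sides are separated by a reaction energy of 7.7 kcal/mol between the separate, relaxed molecules of the two sides, in electronic energy at B3LYP/6-31G(d)//B3LYP-D3(BJ)/def2-SVP in the gas phase. With B3LYP-D3(BJ)/def2-SVP as the reference, B3LYP/6-31G(d)//B3LYP-D3(BJ)/def2-SVP gives a barrier, counted from the reactant at its lowest located minimum, that is 1.3 kcal/mol lower, in electronic energy in the gas phase.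

B: Now the other functionals, each with its own basis set. What of M06-2X/def2-TZVP?

A: On the same geometries there is a barrier that comes to 19.2 kcal/mol above the reactant at its lowest located minimum, in electronic energy at M06-2X/def2-TZVP//B3LYP-D3(BJ)/def2-SVP in the gas phase. For the two sides there is a reaction energy of 5.1 kcal/mol between the separate, relaxed molecules of the two sides, in electronic energy at M06-2X/def2-TZVP//B3LYP-D3(BJ)/def2-SVP in the gas phase. With B3LYP-D3(BJ)/def2-SVP as the reference, M06-2X/def2-TZVP//B3LYP-D3(BJ)/def2-SVP moves the barrier, counted from the reactant at its lowest located minimum, by no more than 0.3 kcal/mol, in electronic energy in the gas phase: the two values count as about the same.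

B: And the remaining one, ωB97X-D/def2-TZVP?

A: Here the calculation arrives at a barrier that comes to 20.4 kcal/mol above the reactant at its lowest located minimum, in electronic energy at ωB97X-D/def2-TZVP//B3LYP-D3(BJ)/def2-SVP in the gas phase. The two sides come out with a reaction energy of 6.7 kcal/mol between the separate, relaxed molecules of the two sides, in electronic energy at ωB97X-D/def2-TZVP//B3LYP-D3(BJ)/def2-SVP in the gas phase. With B3LYP-D3(BJ)/def2-SVP as the reference, ωB97X-D/def2-TZVP//B3LYP-D3(BJ)/def2-SVP gives a barrier, counted from the reactant at its lowest located minimum, that is 1.5 kcal/mol higher, in electronic energy in the gas phase.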